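`[H]/[O+:1]=[C-:8]/[CH:5](CN=O)[CH3:4]`

The bonds to be made and broken, C4-C8 and C4-C5, are those of the labelled reaction `[H]/[O+:1]=[C-:8]/[CH:5](CN=O)[CH3:4]>>O=NC/[CH:5]=[C:8](\[OH:1])[CH3:4]`. The class of this step gathers steps that start from one molecule, drawn from a public data set and recomputed at one level, in each of which, as here, a carbon-carbon bond forms, a carbon-carbon bond breaks, a carbon-carbon single bond becomes a double bond and a carbon-oxygen double bond becomes a single bond. The class takes in which changing bonds share an atom and leaves out all else in a structure; in size the members go up to 10 non-hydrogen atoms. The reactant is a single open-chain molecule with formal charges on two neighbouring atoms. O1 is positive and bears one hydrogen; C8 is negative and stands in a double bond to O1. Beside O1, C8 has one further bonded partner, C5. C5 is a branching carbon with four substituents: C8, the methyl carbon C4, one hydrogen, and a methylene group that carries the nitroso group. C4 is the atom shared by the bond that breaks and the bond that forms, and its old and new partners, C5 and C8, are bonded to each other. At the saddle point C4, C5 and C8 form a three-membered ring, with O1 outside it. C8-O1 drops to a single bond, and C8-C5 rises to a double bond. The product is a neutral enol: C8 now bears the methyl group, a hydroxyl group built on O1, and the new double bond to C5. One level throughout, B3LYP-D3(BJ)/def2-SVP, gas phase, geometries and harmonic frequencies included; in this class one molecule passes through the saddle point; each barrier is taken from the minimum at the reactant end of the path. No vibration is ever at rest; what all of them keep at absolute zero is the zero-point energy, and its change enters the barrier. -1.7 kcal/mol: that is the correction of this step, whose barrier is 31.6 kcal/mol in electronic energy and 29.9 kcal/mol with zero-point energy. 46 steps of the class are counted: their median correction is -1.1 kcal/mol, and four of five run from -1.9 kcal/mol to -0.7 kcal/mol; this step's correction lies inside that range. With only the electronic barrier of a further step in hand: take off 1.1 kcal/mol, keep 0.8 kcal/mol as margin; at least four of five counted steps lay inside. What the median correction gives here, 30.5 kcal/mol, misses the computed 29.9 kcal/mol by 0.6 kcal/mol: inside the margin.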